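`C[N-:5][N+:2]#[C:4]C(F)(F)F.Fc1cccc(C[C:8]#[CH:6])c1`

The ring in which the bonds change has five atoms, N5, N2, C4, C8 and C6, taken from the two molecules of the reaction `C[N-:5][N+:2]#[C:4]C(F)(F)F.Fc1cccc(C[C:8]#[CH:6])c1>>C[n:5]1[n:2][c:4](C(F)(F)F)[c:8](Cc2cccc(F)c2)[cH:6]1`. Three of these atoms belong to one molecule, an open chain of two nitrogen atoms and a carbon atom. Its end atom N5 carries a methyl group and a formal negative charge. The central atom N2 carries a formal positive charge and is joined by a triple bond to C4, which bears a trifluoromethyl group. The other two ring atoms belong to the partner molecule, in which a carbon-carbon triple bond joins them. C6 carries a hydrogen atom. C8 carries a methylene group, which links it to a benzene ring with a fluorine atom meta to that link. In the reaction, C4-C8 forms and N5-C6 forms, which closes a new ring of five atoms with its two nitrogen atoms side by side, while C4-N2 and C8-C6 each drop to a double bond. C4 and C8 are now ring neighbours, each with its group, as are N5 with its methyl group and C6 with its hydrogen atom, and the formal charges are gone.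

A card (the numbers of one class's reactions, counted together) of this reaction's class rests on 31 reactions that we have computed ourselves; each is, as drawn, a 1,3-dipolar cycloaddition of a nitrile imine to an alkyne; they all pair a nitrile imine with a terminal alkyne; for each the path counted is the one that bonds the substituted carbon of the alkyne to the carbon end of the dipole. Energies are electronic energies at ωB97M-V/def2-TZVP//B3LYP-D3(BJ)/def2-SVP in the gas phase; a barrier counts from the complex of the two partners. Half of the card's barriers lie under 12.0 kcal/mol, half over it; the middle eight tenths reach from 9.3 kcal/mol to 14.0 kcal/mol. On its own members, one left out at a time, the card's estimate errs by 1.7 kcal/mol on the mean and stays within two kcal/mol for 65% of them. The other members' median gives this reaction 11.9 kcal/mol. Computed, this reaction's barrier comes to 13.2 kcal/mol. Of the card's barriers eight in ten fill a range, and this one lies inside it. The estimate stands 1.3 kcal/mol too low, which is smaller than the 1.7 kcal/mol that the card errs by on the mean. At the saddle point, eight of ten of the card's reactions show C4-C8 at 2.32 Å to 2.47 Å; estimate 2.38 Å, calculation 2.36 Å; eight of ten of the card's reactions show N5-C6 at 2.27 Å to 2.48 Å; estimate 2.39 Å, calculation 2.39 Å.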